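What has to be made and broken in `C[N:1]1[C:7](=[O:10])[C:2](=[O:9])[C:8](C(=O)C(F)(F)F)=[C:5]1C(F)(F)F>>C/[N:1]=[C:5](\C(F)(F)F)[C:8](C(=O)C(F)(F)F)=[C:2]=[O:9].[C-:7]#[O+:10]`?

Two bonds break, N1-C7 and C7-C2, and these are the two ring bonds at C7. The step drawn here, read from left to right, is a loss of carbon monoxide from a pyrrole-2,3-dione to an imidoylketene.

The reactant is a five-membered ring of one nitrogen and four carbons, with a methyl group on the nitrogen. In that ring N1 is joined to C7 and C5, C7 carries O10 as a carbonyl group, and its neighbour C2 carries O9 as a second carbonyl group. C2 is joined to C8, and C8 is double-bonded to C5. C8 bears a trifluoroacetyl group and C5 a trifluoromethyl group.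

The product side holds two molecules. One is carbon monoxide, made of C7 and O10, drawn with a formal negative charge on C7 and a formal positive charge on O10. The other is an open chain with the methyl-bearing N1 at one end and O9 at the other, and C5, C8 and C2 lie between them in that sequence.

No pair of atoms gains a bond that it lacked in the reactant: every other change lies between atoms already bonded. N1-C5 rises to a double bond. C2-C8 rises to a double bond, which gives C2 two double bonds, one to C8 and one to O9. C8-C5 drops to a single bond. C7-O10, a double bond in the ring, is a triple bond in the carbon monoxide.

One set of geometries, optimised at B3LYP-D3(BJ)/def2-SVP, serves both levels; reaction energies are differences between the separate, relaxed molecules of the two sides; electronic energies in the gas phase are used throughout. This step's reaction energy reads 34.0 kcal/mol at B3LYP-D3(BJ)/def2-SVP and 22.5 kcal/mol at ωB97M-V/def2-TZVP, a shift of -11.5 kcal/mol. In this class, with 226 steps counted, the median shift is -10.5 kcal/mol and eight of ten fall between -11.2 kcal/mol and -9.6 kcal/mol; among those counted, this step lies under that span. With a further step of this class in hand, its reaction energy at B3LYP-D3(BJ)/def2-SVP less 10.5 kcal/mol stands for the one at ωB97M-V/def2-TZVP, allowing 0.9 kcal/mol, that span's farthest reach from its median; that margin is on the change of level alone. For this step the rule yields 34.0 kcal/mol less 10.5 kcal/mol, that is 23.5 kcal/mol, where ωB97M-V/def2-TZVP gives 22.5 kcal/mol; the two values lie 1.0 kcal/mol apart, outside the margin.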